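`Brc1ccc(-c2cn[c:9]([N:2]=[N+:3]=[N-:7])[n:6]c2)cc1`

Look at C9 in this drawing, the carbon that carries the azide group: `Brc1ccc(-c2cn[c:9]([N:2]=[N+:3]=[N-:7])[n:6]c2)cc1>>Brc1ccc(-c2cn[c:9]3[n:2][n:3][n:7][n:6]3c2)cc1`. The step drawn here, read from left to right, is an azide-tetrazole ring closure.

What sits on C9? It has three neighbours, all of them nitrogen: N2, which opens the azide chain, and two ring nitrogens, N6 and an unlabelled one. C9 bears no hydrogen. The ring around it is a pyrimidine, six-membered, with its two nitrogens on either side of C9. Across that ring from C9 stands a carbon bearing a para-bromophenyl group.

And the chain itself? As you see it drawn, it runs from C9 to N2, then to N3, and ends at N7, with double bonds between its nitrogens. N3 carries a formal plus charge and N7 a formal minus charge. N6 has two ring neighbours, C9 and a ring carbon bearing hydrogen.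

Where does the end of the chain go? To the ring nitrogen next door: the N6-N7 bond forms. The new ring has five members, C9, N2, N3, N7 and N6, and it shares the C9-N6 edge with the pyrimidine, giving a fused pair of rings. N6 now bears three ring bonds, N7 has two nitrogen neighbours, C9-N2 gains double-bond character, and the product is drawn with no formal charges.

On geometries from B3LYP-D3(BJ)/def2-SVP throughout: electronic energies in the gas phase, with barriers from the reactant at its lowest located minimum. -3.6 kcal/mol: by so much this step's barrier moves from M06-2X/def2-TZVP, 27.8 kcal/mol, to ωB97M-V/def2-TZVP, 24.2 kcal/mol. The moves of 430 steps computed alike in its class have the median -3.4 kcal/mol; between -3.6 kcal/mol and -2.9 kcal/mol fall eight of ten moves: this step lies at the lower edge of that span. For a next step computed alike, put the ωB97M-V/def2-TZVP barrier at the M06-2X/def2-TZVP barrier plus the class's median, allowance 0.5 kcal/mol: no fewer than eight of ten counted steps lay within the allowance. With nothing added this step's barriers at M06-2X/def2-TZVP and at ωB97M-V/def2-TZVP lie 3.6 kcal/mol apart; after the median is added the sum, 24.4 kcal/mol, stands 0.2 kcal/mol away, within the allowance. This step is one of the 430 steps counted.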